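The bonds at stake in `C=[CH2:4].C[N:9](O)[N:8]=O>>C[NH:9]O.C=[CH:4][N:8]=O` are four: N9-H4 and N8-C4 form, while C4-H4 and N9-N8 break. Read from the structures, `C=[CH2:4]` gives up the hydrogen H4 from C4 and takes on the nitroso group, whose nitrogen is N8. For its part, `C[N:9](O)[N:8]=O` loses that group from N9 and receives H4 at the same nitrogen. The products are `C[NH:9]O`, which carries the new N9-H4 bond, and `C=[CH:4][N:8]=O`, which carries the new N8-C4 bond. The carbon-carbon double bond stands on both sides of the equation, and the methyl and hydroxyl groups stay on N9. The four changes belong to the same step, and at its saddle point the reacting atoms C4, H4, N9 and N8 form a ring of four atoms.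

The saddle point and the minima on both sides were optimised at B3LYP-D3(BJ)/def2-SVP, and every other level here is a single point on those geometries. How high does this saddle point stand above the separated molecules? What energy belongs to the step as a whole? And how far do these numbers differ from level to level on unchanged geometries?

What follows is electronic energy at B3LYP-D3(BJ)/def2-SVP in the gas phase wherever nothing else is named, with each barrier counted from the separated molecules. For the climb to the saddle point, the calculation gives a 60.3 kcal/mol barrier in electronic energy above the separated molecules at B3LYP-D3(BJ)/def2-SVP in the gas phase. The step as a whole comes to a 15.4 kcal/mol reaction energy in electronic energy between the separate, relaxed molecules of the two sides at B3LYP-D3(BJ)/def2-SVP in the gas phase.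

Two further levels remain, and M06-2X/def2-TZVP comes first. Its single point yields a 71.7 kcal/mol barrier in electronic energy above the separated molecules at M06-2X/def2-TZVP//B3LYP-D3(BJ)/def2-SVP in the gas phase. For the step as a whole, it arrives at a 10.2 kcal/mol reaction energy in electronic energy between the separate, relaxed molecules of the two sides at M06-2X/def2-TZVP//B3LYP-D3(BJ)/def2-SVP in the gas phase. In electronic energy in the gas phase, the change from B3LYP-D3(BJ)/def2-SVP to M06-2X/def2-TZVP//B3LYP-D3(BJ)/def2-SVP raises the barrier, counted from the separated molecules, by 11.5 kcal/mol.

The remaining level is ωB97M-V/def2-TZVP. Its single point returns a 71.0 kcal/mol barrier in electronic energy above the separated molecules at ωB97M-V/def2-TZVP//B3LYP-D3(BJ)/def2-SVP in the gas phase. What it assigns to the step as a whole is a 10.8 kcal/mol reaction energy in electronic energy between the separate, relaxed molecules of the two sides at ωB97M-V/def2-TZVP//B3LYP-D3(BJ)/def2-SVP in the gas phase. In electronic energy in the gas phase, the change from B3LYP-D3(BJ)/def2-SVP to ωB97M-V/def2-TZVP//B3LYP-D3(BJ)/def2-SVP raises the barrier, counted from the separated molecules, by 10.8 kcal/mol.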